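The question is how high the barrier of this step stands and what its number depends on.

Two bonds have to form in `CC(=O)N[c:9]1o[cH:4][cH:2][cH:1]1.FC(F)C[CH:8]=[O:7]>>CC(=O)N[C@@:9]12O[C@@H:4]([CH:2]=[CH:1]1)[C@@H:8](CC(F)F)[O:7]2`: C4-C8 and C9-O7. C8-O7 drops to a single bond. In the five-membered ring of `CC(=O)N[c:9]1[cH:1][cH:2][cH:4]o1`, C1-C9 and C4-C2 each drop to a single bond, and C2-C1 rises to a double bond. C4 and C9 are the two ring carbons bonded to the ring oxygen, and C9 also carries the amide nitrogen. C8 and O7 are the carbon and oxygen of the aldehyde group of `[O:7]=[CH:8]CC(F)F`. In `CC(=O)N[C@:9]12[CH:1]=[CH:2][C@H:4](O1)[C@@H:8](CC(F)F)[O:7]2`, C4 and C9 stay bonded to the ring oxygen, and C8 and O7 bridge them. In the transition state the reacting atoms form a ring of six atoms, and the path is endo. As drawn, from left to right, this step is a hetero-Diels-Alder reaction of a diene with a heterodienophile.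

How high does the saddle point stand? From which starting point is that height counted, and how far apart do the possible starting points lie? What do other levels give on the same geometries, and what does a continuum medium do to the number?

What follows is electronic energy at ωB97M-V/def2-TZVP on geometries from B3LYP-D3(BJ)/def2-SVP in the gas phase, with each barrier counted from the separated molecules, wherever nothing else is named. The step then has a 17.1 kcal/mol barrier in electronic energy above the separated molecules at ωB97M-V/def2-TZVP//B3LYP-D3(BJ)/def2-SVP in the gas phase. The two partners also form a complex at the reactant end of the path, and that minimum is a second starting point. The same saddle point carries a 22.0 kcal/mol barrier in electronic energy above the complex of the two partners at ωB97M-V/def2-TZVP//B3LYP-D3(BJ)/def2-SVP in the gas phase.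

The gap between the two zeros can also be read at the level of the optimisation. Counted from the complex of the two partners the barrier in electronic energy at B3LYP-D3(BJ)/def2-SVP in the gas phase is 7.1 kcal/mol higher than counted from the separated molecules. The depth of the complex is no sharp number here: in a double-zeta basis close partners borrow each other's basis functions, and that lowers both the complex and the transition state by a few kcal/mol against the separated molecules.

Now the level of theory. With the saddle point and the minima on both sides kept as optimised at B3LYP-D3(BJ)/def2-SVP, the barrier in electronic energy above the separated molecules in the gas phase comes to 14.7 kcal/mol at B3LYP-D3(BJ)/def2-SVP, 21.1 kcal/mol at B3LYP/6-31G(d), 19.7 kcal/mol at M06-2X/def2-TZVP and 17.1 kcal/mol at ωB97M-V/def2-TZVP. Each shift can be read against the level that produced the geometries. In electronic energy in the gas phase, the change from B3LYP-D3(BJ)/def2-SVP to B3LYP/6-31G(d)//B3LYP-D3(BJ)/def2-SVP raises the barrier, counted from the separated molecules, by 6.4 kcal/mol. In electronic energy in the gas phase, the change from B3LYP-D3(BJ)/def2-SVP to M06-2X/def2-TZVP//B3LYP-D3(BJ)/def2-SVP raises the barrier, counted from the separated molecules, by 5.0 kcal/mol.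

Last comes the surrounding medium. The barrier, counted from the separated molecules, rises by 2.3 kcal/mol on the way from the gas phase into a conductor-like polarizable continuum model of acetonitrile, at B3LYP-D3(BJ)/def2-SVP, in electronic energy, and the barrier, counted from the separated molecules, rises by 2.2 kcal/mol on the way from the gas phase into the SMD (solvation model based on density) continuum model of acetonitrile, at B3LYP-D3(BJ)/def2-SVP, in electronic energy. The barrier, counted from the separated molecules, rises by 1.2 kcal/mol on the way from the gas phase into a conductor-like polarizable continuum model of toluene, at B3LYP-D3(BJ)/def2-SVP, in electronic energy, and the barrier, counted from the separated molecules, rises by 1.1 kcal/mol on the way from the gas phase into the SMD (solvation model based on density) continuum model of toluene, at B3LYP-D3(BJ)/def2-SVP, in electronic energy.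

Where does the step lead? The path ends with a 10.4 kcal/mol reaction energy in electronic energy between the minima at the two ends of the path at B3LYP-D3(BJ)/def2-SVP in the gas phase. The step shows a 3.7 kcal/mol reaction energy in electronic energy between the minima at the two ends of the path at ωB97M-V/def2-TZVP//B3LYP-D3(BJ)/def2-SVP in the gas phase.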